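Bonds to make and break, reaction first: `Clc1cccc([C:2]2=[CH:5][CH2:8][CH:7]=[CH:1][CH2:10]2)c1>>Clc1cccc(-[c:2]2[cH:5][cH:8][cH:7][cH:1][cH:10]2)c1.[H][H]`.

As drawn, from left to right, this step is a loss of dihydrogen from a cyclohexa-1,4-diene to an arene.

H8-H10 is the new bond, and H8-C8 and C10-H10 are the ones that break. The reactant is a six-membered carbon ring with double bonds at C5-C2 and C1-C7 and a chlorophenyl group on C2, its chlorine meta to the link between the rings. C8 and C10 stand opposite each other in that ring, each carrying two hydrogens as drawn: H8 is one of the pair on C8, H10 one of the pair on C10. C8 has C5 and C7 as neighbours, each with one hydrogen. C10 has C1, with one hydrogen, on one side and C2, with the chlorophenyl group, on the other. H8 and H10 leave as dihydrogen. The second product is the arene, a benzene ring joined through C2 to the chlorophenyl ring. On the way there, C8-C5, C8-C7, C2-C10 and C10-C1 gain double-bond character, while C5-C2 and C1-C7 become ring bonds of the arene.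

No structure was relaxed in a solvent model: each such model acts on the gas-phase geometries as they are; barriers are heights above the reactant at its lowest located minimum; all barriers rest on electronic energies from B3LYP-D3(BJ)/def2-SVP. This step's barrier stands at 46.0 kcal/mol in a conductor-like polarizable continuum model of acetonitrile and at 46.2 kcal/mol in the SMD (solvation model based on density) continuum model of acetonitrile; the shift with the change of model is +0.2 kcal/mol. Across the 117 steps counted in this class, eight of ten shifts lie from +0.2 kcal/mol to +0.3 kcal/mol, around a median of +0.3 kcal/mol; this step is one of the counted; it lies at the lower edge of that span. Should a further step of the class come up, the barrier in the SMD model of acetonitrile is estimated as the one in the conductor-like model of acetonitrile plus 0.3 kcal/mol; that estimate has a margin of 0.1 kcal/mol (so far does the span reach from its median); what the margin covers is the shift's spread among the counted steps, not a model's error. On the present step 46.0 kcal/mol plus 0.3 kcal/mol comes out at 46.3 kcal/mol, and the calculation in the SMD model of acetonitrile has 46.2 kcal/mol, a distance of 0.1 kcal/mol, inside the margin; without the 0.3 kcal/mol of the rule the gap is 0.2 kcal/mol.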